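Shared ground: one reactant, `c1coc(-[c:11]2cc[c:8]([O:3][CH2:7][CH:9]=[CH2:4])[cH:1][cH:2]2)c1`, and one set of drawn bond changes on both paths. Read the atoms off it. O3 sits on the ring carbon C8 and carries the allyl chain, with C7 as the methylene carbon on oxygen, C9 as the middle carbon and C4 as the terminal alkene carbon. The furan ring stands on C11, across the six-membered carbon ring from C8. C1 is the ring carbon next to C8.

As drawn, the reaction is `c1coc(-[c:11]2cc[c:8]([O:3][CH2:7][CH:9]=[CH2:4])[cH:1][cH:2]2)c1>>C1=C[C:11](c2ccco2)=[CH:2][C@H:1]([CH2:4][CH:9]=[CH2:7])[C:8]1=[O:3]`. C1-C4 forms and O3-C7 breaks. C8-O3 rises to a double bond, and C1-C8 drops to a single bond. In the chain, C7-C9 rises to a double bond and C9-C4 drops to a single bond. Further round the ring, C1-C2 drops to a single bond and C2-C11 rises to a double bond. The chain ends up joined to the ring through C4, with C7 as the free methylene end, and the ring now holds a ketone at C8.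

Where is the fork, then? The bonds show none, but the names do. One path goes by a boat transition state and the other by a chair transition state: the six atoms of the ring in which the bonds form and break lie roughly as in the boat or the chair form of cyclohexane. The product sides are `[CH2:7]=[CH:9][CH2:4][C@H:1]1[CH:2]=[C:11](c2ccco2)C=C[C:8]1=[O:3]` for boat and `[CH2:7]=[CH:9][CH2:4][C@@H:1]1[CH:2]=[C:11](c2ccco2)[CH:10]=[CH:12][C:8]1=[O:3]` for chair, with the same connections and the opposite drawn configuration at C1. These are mirror images, and the hand drawn is arbitrary: the reactant is achiral, so each path gives both enantiomers.

A convention for the bonds: charges are IAO charges and bond orders are Wiberg bond orders in the IAO basis, at B3LYP-D3(BJ)/def2-SVP. Open questions: how far have C1-C4 and O3-C7 come at each saddle point, how high is each barrier, and which length at the saddle point goes along with the barrier?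

Boat path: the saddle point shows 2.30 Å for C1-C4 and 2.24 Å for O3-C7 at the boat transition state. Which of these two bonds has come further? At the boat transition state, O3-C7 is further along than C1-C4.

Now the chair path, with 2.23 Å for C1-C4 and 2.15 Å for O3-C7 at the chair transition state. Which bond has come further here? O3-C7 is further along than C1-C4 at the chair transition state. Where along the path do these saddle points stand? The transition state is central in both paths. Do C1, O3, C7 and C4 carry different charges on the two paths? The two paths are about the same in the charge on C1, the charge on O3, the charge on C7 and the charge on C4, all at the transition state.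

Now the energies. Here the level is ωB97M-V/def2-TZVP//B3LYP-D3(BJ)/def2-SVP in the gas phase, energies are told in electronic energy and a barrier is measured from the reactant at its lowest located minimum, save where something else is named. How do the two product sides compare? The reaction energy in electronic energy between the reactant and the product, each at its lowest located minimum at ωB97M-V/def2-TZVP//B3LYP-D3(BJ)/def2-SVP in the gas phase on the boat path, 9.2 kcal/mol, and that on the chair path, 9.2 kcal/mol, are about the same.

And the saddle points, both counted from the one reactant? From the boat path to the chair path the barrier in electronic energy above the reactant at its lowest located minimum at ωB97M-V/def2-TZVP//B3LYP-D3(BJ)/def2-SVP in the gas phase goes down by 4.7 kcal/mol, from 44.9 kcal/mol to 40.2 kcal/mol. On these numbers, the chair path is favoured over the boat path, of the paths computed. The calculation carries a second pair of barriers as well: the barrier in electronic energy above the reactant at its lowest located minimum at B3LYP-D3(BJ)/def2-SVP in the gas phase on the chair path, 34.1 kcal/mol, is lower than that on the boat path, 37.4 kcal/mol.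

Back to the saddle points, one bond at a time. Start with the bond that forms: C1-C4 at the boat transition state, 2.30 Å, is longer than that bond at the chair transition state, 2.23 Å. Then the bond that breaks: O3-C7 at the boat transition state, 2.24 Å, is longer than that bond at the chair transition state, 2.15 Å.

And the O3-C7 distance at the transition state, does it go along with the barrier?

In this pair the lower barrier in electronic energy above the reactant at its lowest located minimum at ωB97M-V/def2-TZVP//B3LYP-D3(BJ)/def2-SVP in the gas phase goes with the shorter O3-C7 distance at the transition state.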